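In `CN(C)[C:5](=[CH2:3])[O:7][CH2:9]/[CH:6]=[CH:2]/F` a dimethylamino group and the methylene carbon C3 both sit on C5, which is joined through O7 to the allylic methylene C9. Next along the chain come C6 and then C2, and C2 bears the fluorine. The product `CN(C)[C:5]([CH2:3][C@@H:2](F)[CH:6]=[CH2:9])=[O:7]` has a dimethylamide group, a fluorine on a saturated C2 and a vinyl end made of C6 and C9. To get from one to the other, C3-C2 forms and O7-C9 breaks. C5-O7 rises to a double bond, as does C9-C6. C3-C5 drops to a single bond, and so does C6-C2. At the transition state the reacting atoms form a ring of six atoms in a chair shape.

From the structures alone, the forecaster expected a rearrangement through one saddle point. The forecaster reasoned that an amide carbonyl group would replace a carbon-carbon double bond, and that a carbon-carbon single bond would replace a carbon-oxygen single bond. It reasoned that the dimethylamino group should stabilise the carbonyl group, so that the product should lie below the reactant. The move of fluorine from a vinylic to an allylic carbon was expected to count for next to nothing. For the barrier, the forecaster argued that the amino group should ease the shift compared with an unsubstituted allyl vinyl ether. The fluorine on C2 was expected to work slightly against that.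

Before any energy is quoted its convention has to be fixed: what follows is electronic energy at ωB97M-V/def2-TZVP on geometries from B3LYP-D3(BJ)/def2-SVP in the gas phase wherever nothing else is named, with each barrier counted from the reactant at its lowest located minimum. For the climb to the saddle point the calculation finds a barrier in electronic energy above the reactant at its lowest located minimum at ωB97M-V/def2-TZVP//B3LYP-D3(BJ)/def2-SVP in the gas phase that comes to 24.5 kcal/mol. The blind forecast of 25.0 kcal/mol for the barrier in electronic energy above the reactant at its lowest located minimum at ωB97M-V/def2-TZVP//B3LYP-D3(BJ)/def2-SVP in the gas phase lies 0.5 kcal/mol over the calculated value and counts as a hit. On the energy of the whole step, the blind forecast of -20.0 kcal/mol for the reaction energy in electronic energy between the separate, relaxed molecules of the two sides at ωB97M-V/def2-TZVP//B3LYP-D3(BJ)/def2-SVP in the gas phase lies 15.4 kcal/mol over the calculated value.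

The same saddle point can be quoted in other kinds of energy. With vibrational zero-point terms included, one obtains a barrier in electronic energy with zero-point energy above the reactant at its lowest located minimum at ωB97M-V/def2-TZVP//B3LYP-D3(BJ)/def2-SVP in the gas phase that comes to 23.5 kcal/mol. As to the thermal terms, going from electronic energy to enthalpy at B3LYP-D3(BJ)/def2-SVP in the gas phase lowers the barrier, counted from the reactant at its lowest located minimum, by 1.5 kcal/mol. The next kind in the sequence is a barrier in free energy (harmonic, 1 atm) above the reactant at its lowest located minimum at ωB97M-V/def2-TZVP//B3LYP-D3(BJ)/def2-SVP in the gas phase that comes to 24.8 kcal/mol. In the treatment of low modes after Grimme, the entropy of each vibration lies between that of a harmonic oscillator and that of a free rotor, closer to the rotor the softer the vibration, while zero-point energy and enthalpy stay harmonic. Treated in this way, the step has a barrier in free energy (low modes after Grimme, 1 atm) above the reactant at its lowest located minimum at ωB97M-V/def2-TZVP//B3LYP-D3(BJ)/def2-SVP in the gas phase that comes to 24.3 kcal/mol. With the standard state changed, the harmonic treatment yields a barrier in free energy (harmonic, 1 M) above the reactant at its lowest located minimum at ωB97M-V/def2-TZVP//B3LYP-D3(BJ)/def2-SVP in the gas phase that comes to 24.8 kcal/mol.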